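Start with the bonds to make and break in `CO[C:5](=O)[C@:3]1(C)[CH:2]=[CH:4][CH:8]=[C:1]1C(F)(F)F>>CO[C:5](=O)[C@:1]1(C(F)(F)F)[C:3](C)=[CH:2][CH:4]=[CH:8]1`. C5-C1 forms. C5-C3 breaks. The step drawn here, read from left to right, is a [1,5]-sigmatropic shift of an acyl group around a cyclopentadiene ring.

Take the reactant ring atom by atom. It has five carbons, in the order C3, C2, C4, C8, C1, and back to C3. C3 is the one saturated ring carbon and a stereocentre, drawn with a defined configuration. It carries a methyl group and the ester group, a methyl ester attached through its carbonyl carbon C5. C1 is a ring neighbour of C3 and carries the trifluoromethyl group. It has no hydrogen, while C2, C4 and C8 have one hydrogen each. The two ring double bonds are C4-C2 and C1-C8, and C3-C2 and C8-C4 are drawn as single bonds.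

The ester group changes its point of attachment and nothing inside it changes: C5 keeps its carbonyl oxygen and its methoxy group. On the left of the arrow C5 is bonded to C3, on the right to C1, and those two carbons are directly bonded to each other on both sides. The methyl group stays on C3 and the trifluoromethyl group stays on C1. No hydrogen changes its carbon.

The ring bonds change as well. C3-C2 rises to a double bond, C8-C4 rises to a double bond, C1-C8 drops to a single bond and C4-C2 drops to a single bond. What is new in the product is a saturated ring carbon at C1, a stereocentre bearing the ester group and the trifluoromethyl group, while C3 is now a doubly bonded ring carbon bearing the methyl group.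

B3LYP-D3(BJ)/def2-SVP for energies, geometries and harmonic frequencies alike, an ideal gas at 298.15 K and 1 atm; in this class one molecule passes through the saddle point, and barriers count from the reactant at its lowest located minimum. The Gibbs free energy of activation is the electronic barrier plus the changes in zero-point energy and thermal enthalpy, plus the entropy term, which is minus the temperature times the change in entropy. The barrier goes from 33.1 kcal/mol in electronic energy to 32.2 kcal/mol in free energy: by -0.9 kcal/mol. Four in five of 145 counted reactions of the class show a correction from -1.4 kcal/mol to +0.1 kcal/mol, median -0.6 kcal/mol; here it lies inside that range. Taking 0.6 kcal/mol off the electronic barrier of each of these reactions gave the one in free energy to within 0.8 kcal/mol in at least four cases in five: the margin to keep. 33.1 kcal/mol less 0.6 kcal/mol leaves 32.5 kcal/mol; computed: 32.2 kcal/mol; the gap, 0.3 kcal/mol, lies inside the margin.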